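Start with the drawing. `C[SiH:6](C)[C@@H:2]1[CH:4]=[CH:3][CH:7]=[C:5]1Br` is a cyclopentadiene: a five-membered carbon ring with two double bonds, C4-C3 and C7-C5, and one saturated carbon, C2. C2 carries a hydrogen and the dimethylsilyl group, with silicon as Si6. Its two ring neighbours differ: C4 bears a hydrogen and C5 bears the bromine. The silyl group can walk from C2 to either neighbour, and that is the fork. Silicon keeps its two methyl groups and its hydrogen throughout.

On path 2 the silyl group goes to the bromine-bearing carbon: Si6-C5 forms and Si6-C2 breaks. C2-C4 and C7-C3 rise to double bonds, while C5-C7 and C3-C4 drop to single bonds. The product, `C[SiH:6](C)[C:5]1(Br)[CH:2]=[CH:4][CH:3]=[CH:7]1`, has silicon and bromine on the same saturated carbon, C5.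

On path 1 the silyl group goes to C4: Si6-C4 forms and Si6-C2 breaks. C2-C5 and C3-C7 rise to double bonds, while C4-C3 and C7-C5 drop to single bonds. The product, `C[SiH:6](C)[C@@H:4]1[CH:3]=[CH:7][C:5](Br)=[CH:2]1`, has silicon and a hydrogen on C4, and bromine stays on C5, now part of a double bond to C2. C2 keeps its hydrogen on both paths. Each path breaks the same bond to silicon and forms one new one; what differs is the carbon that receives the silicon.

The forecaster reasoned that the bromine would be the deciding substituent. Silicon heading for C5 would have to bridge toward a carbon holding a large bromine atom, and the product would put silicon and bromine on one carbon. Both should raise the barrier on path 2. Path 1 would bring silicon onto a plain ring carbon and leave the bromine on a trigonal carbon. The forecaster thought that the inductive pull of bromine might give path 2 mild help, and it judged that this would only partly offset the direct cost at C5. The forecaster expected that path 1 would have the lower barrier, and it also guessed the size of the gap between the two barriers.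

Energies are given in electronic energy at ωB97M-V/def2-TZVP//B3LYP-D3(BJ)/def2-SVP in the gas phase, unless something else is named, and a barrier is counted from the reactant at its lowest located minimum. On the order of the two barriers, the blind forecast that path 1 would have the lower barrier holds: the barrier in electronic energy above the reactant at its lowest located minimum at ωB97M-V/def2-TZVP//B3LYP-D3(BJ)/def2-SVP in the gas phase on path 2, 16.1 kcal/mol, is higher than that on path 1, 13.6 kcal/mol. The blind forecast of 2.5 kcal/mol for the gap by which path 1 would lie below the other, both barriers taken in electronic energy above the reactant at its lowest located minimum at ωB97M-V/def2-TZVP//B3LYP-D3(BJ)/def2-SVP in the gas phase, came out exactly right, which counts as a hit.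

Path 1 is favoured over path 2, of the paths computed, and the barrier in electronic energy above the reactant at its lowest located minimum at ωB97M-V/def2-TZVP//B3LYP-D3(BJ)/def2-SVP in the gas phase of path 2 lies 2.5 kcal/mol above that of path 1.

What do the two transition states look like? Bond orders are Wiberg bond orders in the IAO basis and charges are IAO charges, at B3LYP-D3(BJ)/def2-SVP. The transition state is central in both paths. On the path to C5, Si6-C2 and Si6-C5 are about equally far along at the transition state of path 2. On the path to C4, Si6-C2 and Si6-C4 are about equally far along at the transition state of path 1. The two paths are about the same in the mean share of their change in bond order that the two forming and breaking bonds have made, the charge on Si6, the charge on C2 and the synchronicity, all at the transition state.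

Next comes the carbon that takes the silicon. The two receiving carbons carry -0.15 e on C5 at the transition state of path 2 and -0.24 e on C4 at the transition state of path 1.

The two products come next. The reaction energy in electronic energy between the separate, relaxed molecules of the two sides at ωB97M-V/def2-TZVP//B3LYP-D3(BJ)/def2-SVP in the gas phase on path 1, 0.2 kcal/mol, is lower than that on path 2, 2.1 kcal/mol.

For a second look at the barriers, the barrier in electronic energy above the reactant at its lowest located minimum at B3LYP-D3(BJ)/def2-SVP in the gas phase on path 1, 15.4 kcal/mol, is lower than that on path 2, 17.9 kcal/mol.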